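`C/[CH:1]=[O+:7]\[C-:8](C)O.O[CH3:5]>>C[CH:1]([O:7][CH:8](C)O)[CH2:5]O`

Of the bond from the methanol hydrogen to the carbanion carbon, the bond between the two carbons, and the methanol carbon-hydrogen bond, which has come furthest at the transition state?

As drawn, one molecule is a carbonyl ylide: a positively charged oxygen, doubly bonded to a methyl-bearing carbon on one side and singly bonded on the other to a negatively charged carbon bearing a methyl and a hydroxyl group. The other molecule is methanol. C8-H5 forms, C1-C5 forms, and C5-H5 breaks.

For the ylide and methanol, where the path begins, the two partners lie side by side in one complex.

Reactant end of the path, transition state, product end: in that order, the Wiberg orders (IAO basis, at B3LYP-D3(BJ)/def2-SVP) of the bonds that change: C8-H5 0.00, 0.41, 0.91; C1-C5 0.00, 0.29, 0.98; C5-H5 0.96, 0.53, 0.00; C1-O7 1.30, 1.20, 0.93.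

C8 is the carbon drawn with the negative charge, H5 a hydrogen of the methanol methyl group, C1 the doubly bonded carbon of the ylide and C5 the methanol carbon. In the calculation, of the bonds that form or break, C8-H5, which forms, has come furthest at the transition state, 45% of its change in bond order, and C1-C5, which forms, least, 29%.

A synchronicity of 1 would mean that the bonds that form or break (C8-H5, C1-C5 and C5-H5) have all gone through the same share of their change in bond order at the transition state; it is 0.87, and the bonds that only change their order are not counted in it.

In e, and once more in the order reactant end of the path, transition state, product end, the named atoms bear these IAO charges, at B3LYP-D3(BJ)/def2-SVP: C8 0.17, 0.24, 0.31; H5 0.10, 0.10, 0.06; C5 -0.16, -0.19, -0.05; C1 0.00, 0.01, 0.09; O7 -0.14, -0.25, -0.42.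

O7 is the oxygen drawn with the positive charge, the bridge between C1 and C8. Among the computed charges, among the named atoms O7 has become more negative by 0.11 e on the way to the transition state, more than any other. O7 is an end of neither C8-H5 nor C1-C5, and it sits next to both, bonded to C8 of the one and to C1 of the other.

The larger part of the shift in charge on the named atoms takes place after the transition state.

Between the ylide and methanol as whole molecules, neither partner's net charge reaches 0.05 e at the transition state.

The insertion of the ylide carbons into the methanol carbon-hydrogen bond has a barrier in electronic energy above the separated molecules at ωB97M-V/def2-TZVP//B3LYP-D3(BJ)/def2-SVP in the gas phase that comes to 20.1 kcal/mol.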